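`CC(C)[N+:1]([B-:8](Cl)(Cl)[CH2:4][CH:5]=[CH2:2])=[CH2:3]`

The ring of atoms in which the bonds change has six members at the saddle point, N1, B8, C4, C5, C2 and C3, and they lie there as a chair. The reaction as drawn is `CC(C)[N+:1]([B-:8](Cl)(Cl)[CH2:4][CH:5]=[CH2:2])=[CH2:3]>>CC(C)[N:1]([B:8](Cl)Cl)[CH2:3][CH2:2][CH:5]=[CH2:4]`. As drawn, from left to right, this step is a transfer of the allyl group from boron to the imine carbon within the adduct of an allylborane with an imine, over a ring of six, giving an aminoborane.

In the reactant, `[CH2:2]=[CH:5][CH2:4][B-:8](Cl)(Cl)[N+:1](=[CH2:3])C(C)C`, B8 carries two chlorines, N1 and the allyl group, and it bears the formal negative charge. The allyl group is attached through its methylene carbon C4. N1 bears the formal positive charge; it carries an isopropyl group, is singly bonded to B8 and is doubly bonded to the methylene carbon C3. Along the allyl group, C4 is singly bonded to C5, which bears one hydrogen, and C5 is doubly bonded to the methylene end C2.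

The bond C2-C3 forms and C4-B8 breaks. In the same step, C2-C5 drops to a single bond, C5-C4 rises to a double bond and N1-C3 drops to a single bond. The product, `[CH2:4]=[CH:5][CH2:2][CH2:3][N:1]([B:8](Cl)Cl)C(C)C`, carries no formal charges. Its new C2-C3 bond makes C2 a methylene group between C3 and C5, C4 is now the methylene end of a double bond, and B8 bears two chlorines and N1.

Both barriers start from the reactant at its lowest located minimum; B3LYP-D3(BJ)/def2-SVP is the level of geometries, harmonic frequencies and energies alike; the gas is ideal, 1 atm, 298.15 K; in this class one molecule passes through the saddle point. To reach a free energy of activation the electronic barrier is corrected for zero-point energy, for thermal enthalpy and, through minus the temperature times its change, for entropy. This step's correction, +1.8 kcal/mol, is the barrier in free energy, 10.3 kcal/mol, less the electronic barrier, 8.5 kcal/mol. Over 192 counted steps of the class: a median correction of +1.6 kcal/mol, +1.0 kcal/mol to +2.4 kcal/mol for four in five; this step's correction lies inside that range. The rule to carry over: electronic barrier plus 1.6 kcal/mol gives the barrier in free energy, within 0.8 kcal/mol for at least four in five counted steps. Here: 10.1 kcal/mol by the sum, 10.3 kcal/mol by the calculation: 0.2 kcal/mol apart, inside the margin.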